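`N#C/[CH:1]=[CH:8]/[CH:4]=[CH2:9].O=[N+]([O-])[C:6]#[C:3]C(F)(F)F>>N#C[C@@H:1]1[CH:8]=[CH:4][CH2:9][C:3](C(F)(F)F)=[C:6]1[N+](=O)[O-]`

`CC/[CH:1]=[CH:8]/[CH:4]=[CH2:9].O=[N+]([O-])[C:6]#[C:3]C(F)(F)F>>CC[C@@H:1]1[CH:8]=[CH:4][CH2:9][C:3](C(F)(F)F)=[C:6]1[N+](=O)[O-]`

The pair shown is made of two reactions of a single class: each time, from left to right as drawn, a Diels-Alder reaction with an alkyne as the dienophile.

The single change between the two structures is the group on C1: a cyano group in the cyano member, an ethyl group in the ethyl member. On the left-hand side of each reaction stand two molecules. One is an open chain of four carbons, C1, C8, C4 and C9, with double bonds C8-C1 and C9-C4, and C9 is a methylene end. The other is an alkyne, C3 and C6 joined by a triple bond, with a trifluoromethyl group on C3 and a nitro group on C6. On the right-hand side of each reaction stands one molecule, built on a six-membered carbon ring that runs C1, C8, C4, C9, C3, C6. Two bonds are new in both members: C9-C3 forms and C1-C6 forms. No bond between these atoms is gone outright. C9-C4 drops to a single bond, C8-C1 drops to a single bond and C3-C6 drops to a double bond, while C4-C8 rises to a double bond. The changed group sits directly on C1, an atom whose bonds change, on both sides of the arrow. On the left, C1 is an alkene carbon at the end of the chain. On the right, C1 is a ring carbon carrying one hydrogen as well as the group, and it is drawn as a stereocentre.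

The four reaction energies are electronic energies, computed at B3LYP-D3(BJ)/def2-SVP; for both members the reaction energy is taken between the separate, relaxed molecules of the two sides, right-hand side less left-hand side; a difference of 1.0 kcal/mol or less is too close to call; above that, the lower reaction energy is the more negative or less positive one; reactants and products keep their gas-phase structures, and the solvent model is applied to these in a single-point calculation.

In the gas phase the cyano member shows a reaction energy of -76.2 kcal/mol, the ethyl member one of -87.0 kcal/mol: a difference of 10.8 kcal/mol, and the ethyl member lies lower.

The reaction energies in a conductor-like polarizable continuum model of toluene are -76.3 kcal/mol (the cyano member) and -87.1 kcal/mol (the ethyl member): a difference of 10.8 kcal/mol, and the ethyl member lies lower.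

Run the ethyl member's reaction forwards and the cyano member's backwards, on paper: the energy of that exchange is the ethyl member's reaction energy less the cyano member's.

The step from the gas phase to the conductor-like model of toluene changes the reaction energy of the cyano member by -0.1 kcal/mol and that of the ethyl member by -0.1 kcal/mol: the difference stays at -10.8 kcal/mol, the same to the tenth.

For 112 counted pairs from 157 reactions of the class, by size, reaction energies shift by 0.5 kcal/mol in the median and differences change by 0.2 kcal/mol; eight in ten differences change by no more than 0.4 kcal/mol; 92 pairs can be ranked in the gas phase, and in the conductor-like model of toluene the ranking is unchanged in 87, reversed in none and lost, as too close, in 5; this pair is one of the pairs counted for the class.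

For a pair of the class that was not counted, take the difference in the conductor-like model of toluene to be its value in the gas phase: within 0.4 kcal/mol of that value eight times out of ten; the lower member stays the lower in 87 of 92 pairs that can be ranked; one reaction energy alone shifts by 0.5 kcal/mol in the median, at least double the 0.2 kcal/mol of a difference; the counts compare one setting with the other and give no verdict on the continuum model.

The rule holds exactly here: the difference is the same to the tenth at both settings; and the ethyl member keeps the lower reaction energy from the gas phase to the conductor-like model of toluene.

How often such an estimate holds was counted on some computed cases of the class; for further cases it may hold less often.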